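Let us start with what you can read off the drawing. The reactant is `Cc1nc(N)[nH]c1O`, a five-membered ring with two nitrogens. With labels it is `C[c:1]1[n:4][c:6](N)[nH][c:5]1O`. C1 carries a methyl group, C5 carries a hydroxyl group, and C6 carries an amino group. N4 sits between C1 and C6. The ring nitrogen that bears a hydrogen sits between C6 and C5. The product is `CC1=NC2(N)NC12O`.

What has to happen? C5-C6 forms, across the ring. As drawn, no bond breaks. The new bond closes a ring of three atoms made of C5, C6 and the nitrogen with the hydrogen. It also closes a ring of four atoms made of C1, N4, C6 and C5, so the two small rings share the new bond. In the product C1 and N4 are drawn with a double bond between them, the only one left.

What would one expect from these structures alone? A forecaster reasoned that the delocalised ring would be given up outright. It reasoned that the fused small rings would be costly to build. The forecaster thought that the amino and hydroxyl groups would steady the starting ring and would offer the new bridgeheads no help. The forecaster concluded that the product should lie high above the reactant and that the barrier should lie above even that. It inferred that the transition state should look like the product. The forecaster argued that a single new bond, with no proton to move, should leave nothing for a second event.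

Now follow the path. Two conventions come along with it. For the energies, unless something else is named, an energy here is an electronic energy at B3LYP-D3(BJ)/def2-SVP in the gas phase, and a barrier is counted from the minimum at the reactant end of the path. For the bonds, by bond order is meant the Wiberg bond order in the IAO basis.

Where is the top, and how close have the two carbons come there? The calculation finds that at 49% of the stretch of the path in which the bonds change the electronic energy at B3LYP-D3(BJ)/def2-SVP in the gas phase is 86.5 kcal/mol above the minimum at the reactant end of the path, with C5-C6 at 1.74 Å (bond order 0.49). As for the saddle point itself, the transition state lies at 49% of the stretch of the path in which the bonds change.

How high is that as a barrier? The calculation gives an 86.5 kcal/mol barrier in electronic energy above the minimum at the reactant end of the path at B3LYP-D3(BJ)/def2-SVP in the gas phase. On the same geometries it gives an 81.5 kcal/mol barrier in electronic energy above the minimum at the reactant end of the path at ωB97M-V/def2-TZVP//B3LYP-D3(BJ)/def2-SVP in the gas phase. On the height: the blind forecast of 68.0 kcal/mol for the barrier in electronic energy above the minimum at the reactant end of the path at B3LYP-D3(BJ)/def2-SVP in the gas phase came out 18.5 kcal/mol too low. On the position: the blind forecast that the transition state would be late does not hold: judged by how far the bond changes have come, the transition state is central.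

Now look at the product end of the stretch, and keep your eye on the same two carbons and on the energy. The calculation finds that at 95% of the stretch of the path in which the bonds change the electronic energy at B3LYP-D3(BJ)/def2-SVP in the gas phase is 81.6 kcal/mol above the minimum at the reactant end of the path, with C5-C6 at 1.51 Å (bond order 0.82).

One question is left: does anything else happen on the way? On the course of the path: the blind forecast that the path would run in one stage holds: the path has a single stage.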